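`CCO/[C:9](=[CH:4]\CCC[CH:3]=[CH2:2])[CH:1]=[CH2:7]`

A: The bonds to make are C4-C3 and C7-C2, in this step: `CCO/[C:9](=[CH:4]\CCC[CH:3]=[CH2:2])[CH:1]=[CH2:7]>>CCO[C:9]1=[CH:1][CH2:7][CH2:2][C@@H:3]2CCC[C@@H:4]21`. On the drawn structures, C4-C9, C1-C7 and C3-C2 each drop to a single bond, and C9-C1 rises to a double bond.

B: Where do the reacting carbons sit in the open chain?

A: C4, C9, C1 and C7 form a run of four carbons with two double bonds, and the ethoxy group stands on C9. A chain of three methylene groups links C4 to C3, and C3-C2 is the third double bond of the reactant.

B: And the rings in the product as drawn?

A: A six-membered ring of C9, C1, C7, C2, C3 and C4 shares the C4-C3 bond with a five-membered ring. As drawn, from left to right, this step is an intramolecular Diels-Alder reaction.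

B: Where does the geometry come from?

A: The saddle point and the minima on both sides were optimised at B3LYP-D3(BJ)/def2-SVP. The levels ωB97X-D/def2-SVP and ωB97X-D/6-311+G(d,p) are single points on those geometries.

B: Then three questions are open. What does each of those two levels do to the barrier? How high is the barrier at each level? What reaction energy belongs to each?

A: Let me fix the convention for a start: unless something else is named, an energy here is an electronic energy at B3LYP-D3(BJ)/def2-SVP in the gas phase and a barrier is counted from the reactant at its lowest located minimum.

B: Take the shifts, beginning with the level that keeps the def2-SVP basis set.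

A: With B3LYP-D3(BJ)/def2-SVP as the reference, ωB97X-D/def2-SVP//B3LYP-D3(BJ)/def2-SVP gives a barrier, counted from the reactant at its lowest located minimum, that is 4.1 kcal/mol higher, in electronic energy in the gas phase.

B: And the level with the remaining basis set?

A: With B3LYP-D3(BJ)/def2-SVP as the reference, ωB97X-D/6-311+G(d,p)//B3LYP-D3(BJ)/def2-SVP gives a barrier, counted from the reactant at its lowest located minimum, that is 6.4 kcal/mol higher, in electronic energy in the gas phase.

B: Now the barriers themselves, in that order, starting from the geometry's own level.

A: For this ring closure the calculation has a 22.6 kcal/mol barrier at B3LYP-D3(BJ)/def2-SVP in the gas phase, in electronic energy, above the reactant at its lowest located minimum. Next comes a 26.7 kcal/mol barrier at ωB97X-D/def2-SVP//B3LYP-D3(BJ)/def2-SVP in the gas phase, in electronic energy, above the reactant at its lowest located minimum. The third entry for the same step is a 29.0 kcal/mol barrier at ωB97X-D/6-311+G(d,p)//B3LYP-D3(BJ)/def2-SVP in the gas phase, in electronic energy, above the reactant at its lowest located minimum.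

B: That leaves the product against the reactant, level by level.

A: Going from the open chain to the fused rings, the calculation gives a -39.4 kcal/mol reaction energy at B3LYP-D3(BJ)/def2-SVP in the gas phase, in electronic energy, between the reactant and the product, each at its lowest located minimum. Next comes a -47.5 kcal/mol reaction energy at ωB97X-D/def2-SVP//B3LYP-D3(BJ)/def2-SVP in the gas phase, in electronic energy, between the reactant and the product, each at its lowest located minimum. The third entry is a -42.2 kcal/mol reaction energy at ωB97X-D/6-311+G(d,p)//B3LYP-D3(BJ)/def2-SVP in the gas phase, in electronic energy, between the reactant and the product, each at its lowest located minimum.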